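We start at the reactant end of the path, with the two partners as drawn, and we write the whole step on the board: `CC(=O)[C:2]#[N+:4][O-:5].C[C:1](C)=[CH:9]C(=O)C(F)(F)F>>CC(=O)[C:2]1=[N:4][O:5][C@H:9](C(=O)C(F)(F)F)[C:1]1(C)C`. The step drawn here, read from left to right, is a 1,3-dipolar cycloaddition of a nitrile oxide to an alkene.

Let us take the left side slowly. In `CC(=O)[C:2]#[N+:4][O-:5]`, C2 carries an acetyl group and is joined by a triple bond to N4. N4 bears the formal positive charge, and O5, on N4, bears the formal negative charge. The chain C2, N4, O5 therefore has C2 at one end and O5 at the other. Its partner is `C[C:1](C)=[CH:9]C(=O)C(F)(F)F`. Here C1 holds two methyl groups and is double-bonded to C9, and C9 holds one hydrogen and a carbonyl group that carries the trifluoromethyl group.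

Now the right side of the board. Two bonds form, C2-C1 and O5-C9, so C2, N4, O5, C9 and C1 make up a ring of five atoms in the drawn molecule. C1-C9 drops to a single bond. C2 and N4 are joined by a double bond in that ring.

We fix our terms here, since energies and bond orders come next. The level is B3LYP-D3(BJ)/def2-SVP in the gas phase, the energies are given in electronic energy and a barrier is counted from the complex of the two partners, unless something else is named. In the same way, by bond order is meant the Wiberg bond order in the IAO basis, by charge the IAO charge.

Our eyes stay on C2-C1 and O5-C9. Where does the transition state lie? The transition state is reached at 31% of the stretch of the path in which the bonds change. Let us write down those two bonds at that point. 31% into the stretch of the path in which the bonds change, the electronic energy at B3LYP-D3(BJ)/def2-SVP in the gas phase stands at 15.3 kcal/mol above the complex of the two partners; C2-C1 is 2.12 Å long (bond order 0.35), O5-C9 is 2.41 Å long (0.18).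

How high is the barrier? The calculation gives a 15.3 kcal/mol barrier in electronic energy above the complex of the two partners at B3LYP-D3(BJ)/def2-SVP in the gas phase. Beside it stands an 18.4 kcal/mol barrier in electronic energy above the complex of the two partners at ωB97M-V/def2-TZVP//B3LYP-D3(BJ)/def2-SVP in the gas phase.

How far have the two forming bonds come at the transition state? Early or late is judged here by the bond orders: on average the two forming bonds have come 28% of their way at the transition state (early under 40%, late over 60%), which makes it early; the place on the way, in per cent of the stretch, is a second measure.

We have two new bonds on the board and one path to follow. Do they change together, or one after the other? Along the path O5-C9 lags behind C2-C1. Each bond has its own mark on the stretch: C2-C1 has made half of its change by 39% of the stretch of the path in which the bonds change, and O5-C9 has made half of its change by 61% of that stretch. The path runs in one stage.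

We go on along the path and look at C2-C1 and O5-C9 once again. 74% into the stretch of the path in which the bonds change, the electronic energy at B3LYP-D3(BJ)/def2-SVP in the gas phase stands at 4.0 kcal/mol below the complex of the two partners; C2-C1 is 1.61 Å long (bond order 0.88), O5-C9 is 1.97 Å long (0.59).

From here, the path goes on beyond the point at 74% of that stretch: the energy there is still 24.8 kcal/mol above the minimum at the product end of the path. The step as a whole carries a reaction energy that comes to -28.8 kcal/mol in electronic energy between the minima at the two ends of the path at B3LYP-D3(BJ)/def2-SVP in the gas phase. With the geometries unchanged, a better level, ωB97M-V/def2-TZVP, gives this step a reaction energy of -39.4 kcal/mol.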